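`C[Si:1](C)(C)[N:5](c1cccnc1)[CH:3]=[O:6]`

Notes to self: structures come ahead of everything else here. Si1 carries three methyl groups, and its fourth bond goes to N5. N5 has three neighbours: Si1, the formyl carbon C3 and a pyridine ring, with one ring carbon between the attachment point and the ring nitrogen. C3 carries one hydrogen, a single bond to N5 and a double bond to O6. So the atoms that matter make a chain of four, Si1, N5, C3, O6, with the silicon at one end and the oxygen at the other.

The drawn reaction: `C[Si:1](C)(C)[N:5](c1cccnc1)[CH:3]=[O:6]>>C[Si:1](C)(C)[O:6]/[CH:3]=[N:5]/c1cccnc1`. As drawn, from left to right, this step is a 1,3-shift of a silyl group from nitrogen to oxygen.

Comparing the two sides, Si1-O6 forms and Si1-N5 breaks. Silicon is bonded to nitrogen on the left and to oxygen on the right, and that swap of partners is the whole drawn change at Si1. N5-C3 rises to a double bond and C3-O6 drops to a single bond. C3 stays joined to both N5 and O6 on both sides of the drawing. The hydrogen on C3 stays put in the drawing, so no bond to hydrogen is in play. The three methyl groups stay on Si1, and the pyridine ring stays on N5. In the product as drawn, O6 holds the silicon and N5 has two neighbours, C3 and the ring.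

Conventions for later me. What follows is electronic energy at B3LYP-D3(BJ)/def2-SVP in the gas phase wherever nothing else is named, with each barrier counted from the minimum at the reactant end of the path. By bond order is meant the Wiberg bond order in the IAO basis.

Along the path the two bonds to look at are Si1-O6 and Si1-N5. 1% into the stretch of the path in which the bonds change, the electronic energy at B3LYP-D3(BJ)/def2-SVP in the gas phase stands at 7.6 kcal/mol above the minimum at the reactant end of the path; Si1-O6 is 2.65 Å long (bond order 0.06), Si1-N5 is 1.87 Å long (0.69).

Where does the transition state lie? The transition state lies at 40% of the stretch of the path in which the bonds change. How high is it? The climb comes out as a barrier in electronic energy above the minimum at the reactant end of the path at B3LYP-D3(BJ)/def2-SVP in the gas phase that comes to 19.9 kcal/mol. Beside it stands a barrier in electronic energy above the minimum at the reactant end of the path at ωB97M-V/def2-TZVP//B3LYP-D3(BJ)/def2-SVP in the gas phase that comes to 18.5 kcal/mol.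

What share of the change in bond order have Si1-O6 and Si1-N5 made at that point? The two forming and breaking bonds have made 48% of their change in bond order at the transition state, on average: by that measure (under 40% early, over 60% late) it is central; where it lies on the way, in per cent of the stretch, is another measure. The path runs in one stage.

Next, Si1 again, with its distances to O6 and N5. 75% into the stretch of the path in which the bonds change, the electronic energy at B3LYP-D3(BJ)/def2-SVP in the gas phase stands at 12.5 kcal/mol above the minimum at the reactant end of the path; Si1-O6 is 1.81 Å long (bond order 0.61), Si1-N5 is 2.46 Å long (0.14).

The point at 75% of that stretch is not the path's end: its energy stands 10.8 kcal/mol above the minimum at the product end of the path. The calculation gives a 1.7 kcal/mol reaction energy in electronic energy between the minima at the two ends of the path at B3LYP-D3(BJ)/def2-SVP in the gas phase.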